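Which bonds have to be made and broken in `COc1ccccc1[C:4]1=[C:7](C#N)[C@H:5]2O[C@@H:9]1[CH:1]=[CH:8]2>>COc1ccccc1[C:4]#[C:7]C#N.o1[cH:5][cH:8][cH:1][cH:9]1`? Two have to break, C5-C7 and C9-C4, and the drawing shows no new bond between atoms that were apart. What else does the drawing demand? The reactant holds a six-membered carbon ring, C4, C7, C5, C8, C1, C9, with an oxygen bridging C5 and C9. C4 carries the methoxyphenyl group, C7 carries the cyano group, and C4-C7 is drawn double. C8-C1 is also drawn double. On the right, C4-C7 is drawn triple, in a chain that runs from the aryl ring to the cyano group. The four other ring carbons and the oxygen make up a five-membered ring. There C8-C1 drops to a single bond, while C5-C8 and C1-C9 gain double-bond character.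

As drawn, from left to right, this step is a retro-Diels-Alder loss of an alkyne from a 7-oxanorbornadiene to a furan.

The drawing stops short of the cost of the step. What has to be known is how high the saddle point lies, and how much of any such number belongs to the level that delivers it. The saddle point and the minima on both sides were optimised at B3LYP-D3(BJ)/def2-SVP, and each other level named below is a single point on those geometries. Barriers are counted from the reactant at its lowest located minimum; unless something else is named they are given in electronic energy, in the gas phase, at B3LYP-D3(BJ)/def2-SVP.

What does leaving the geometry's own level do to the barrier? Set against B3LYP-D3(BJ)/def2-SVP, M06-2X/def2-TZVP//B3LYP-D3(BJ)/def2-SVP raises the barrier, counted from the reactant at its lowest located minimum, by 2.9 kcal/mol, both in electronic energy in the gas phase. A sceptic asks for a further single point on the same geometries. Set against B3LYP-D3(BJ)/def2-SVP, ωB97M-V/def2-TZVP//B3LYP-D3(BJ)/def2-SVP raises the barrier, counted from the reactant at its lowest located minimum, by 7.2 kcal/mol, both in electronic energy in the gas phase. One more level stands open. Set against B3LYP-D3(BJ)/def2-SVP, ωB97X-D/def2-SVP//B3LYP-D3(BJ)/def2-SVP raises the barrier, counted from the reactant at its lowest located minimum, by 7.8 kcal/mol, both in electronic energy in the gas phase.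

Those are differences; what are the barriers themselves? On the geometries optimised at B3LYP-D3(BJ)/def2-SVP, the saddle point's and those of the minima on both sides, the barrier in electronic energy above the reactant at its lowest located minimum in the gas phase comes to 33.4 kcal/mol at B3LYP-D3(BJ)/def2-SVP, 36.2 kcal/mol at M06-2X/def2-TZVP, 40.5 kcal/mol at ωB97M-V/def2-TZVP and 41.2 kcal/mol at ωB97X-D/def2-SVP.

What remains to be asked is how the two ends of the step stand against each other. The calculation gives a 13.8 kcal/mol reaction energy in electronic energy between the separate, relaxed molecules of the two sides at B3LYP-D3(BJ)/def2-SVP in the gas phase. Next comes a 12.6 kcal/mol reaction energy in electronic energy between the separate, relaxed molecules of the two sides at M06-2X/def2-TZVP//B3LYP-D3(BJ)/def2-SVP in the gas phase. Then comes an 18.0 kcal/mol reaction energy in electronic energy between the separate, relaxed molecules of the two sides at ωB97M-V/def2-TZVP//B3LYP-D3(BJ)/def2-SVP in the gas phase. The remaining single point yields a 19.2 kcal/mol reaction energy in electronic energy between the separate, relaxed molecules of the two sides at ωB97X-D/def2-SVP//B3LYP-D3(BJ)/def2-SVP in the gas phase.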